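Here on the board stand `C=[CH:6]CC1C=C1.N=[C:10]=[NH:3]>>[H]/N=[C:10](/[NH2:3])[C:6](=C)CC1C=C1`, the first reaction, and `C[C:11](O)=[O:8].C[CH:5]=[CH2:4]>>C[C:11]1(O)[O:8][CH:5](C)[CH2:4]1`, the second reaction. Read them the way you read any scheme: name the molecules, find the named atoms, then see which bonds differ between left and right.

What goes in on the left of the first drawing? A hydrocarbon and a small nitrogen compound. The hydrocarbon has a three-membered ring, a cyclopropene with a double bond of its own, and on the saturated ring carbon sits an allyl chain: a methylene, then C6, then a terminal methylene joined to C6 by a double bond. C6 carries one hydrogen, H6. The nitrogen compound is the parent carbodiimide: a central carbon, C10, with a double bond to each of its nitrogens and a hydrogen on each nitrogen. One of these nitrogens is N3. You will want the hydrogens in view, and they are easy to place: on the ring carbons, on the chain methylene, on C6 and on the terminal methylene of the hydrocarbon, and on the nitrogens of the carbodiimide.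

Now the changes. H6 moves from carbon to nitrogen: C6-H6 breaks and N3-H6 forms. In the same step C10-C6 forms, and C10-N3 drops to a single bond. At the transition state the reacting atoms C6, H6, N3 and C10 form a ring of four atoms. The product holds a group absent at the start, an amidine: C10 now bears the amino group built on N3, the other nitrogen with its double bond, and C6. C6 still carries its double bond to the terminal methylene, with a carbon now in the place of H6. The cyclopropene ring and the chain methylene appear on the right as they did on the left.

The level is ωB97M-V/def2-TZVP on geometries from B3LYP-D3(BJ)/def2-SVP in the gas phase throughout; each barrier is counted from the separated molecules. A frequency calculation at B3LYP-D3(BJ)/def2-SVP gives the zero-point and thermal terms; the temperature is 298.15 K. The barrier of the first reaction, kind by kind, in kcal/mol: 62.2 (electronic energy), 61.6 (with zero-point energy), 60.5 (enthalpy), 73.6 (free energy, harmonic, 1 atm), 71.7 (free energy, low modes after Grimme, 1 M).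

Turn now to the other drawing, where acetic acid meets propene. The acid carries a methyl group and a hydroxyl group on its carbonyl carbon, C11, and O8 is the carbonyl oxygen. Propene has a methyl group on C5 and a methylene, C4, at the other end of its double bond. The hydrogens here sit on the two methyl groups, on the hydroxyl oxygen, on C5 and on C4.

The atoms pair up crosswise: C11-C4 forms and O8-C5 forms. C5-C4 drops to a single bond, and C11-O8 drops to a single bond. Here too the reacting atoms, C11, O8, C5 and C4, form a ring of four atoms at the transition state. The product is an oxetane, a ring of four atoms with one oxygen in it. C11 is now a ring atom that holds the methyl group and the hydroxyl group of the acid, and C5 is a ring atom that holds the methyl group of propene.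

For the second reaction, in kcal/mol: 58.1 in electronic energy, 59.0 with zero-point energy, 58.0 as an enthalpy, 71.9 as a free energy (harmonic, 1 atm), 69.9 as a free energy (low modes after Grimme, 1 M). From 1 atm to 1 M both free-energy barriers fall by 1.9 kcal/mol at 298.15 K (RT ln 24.46): in each reaction two molecules become one saddle point. The low modes' treatment after Grimme moves the first reaction's barrier by about +0.1 and the second's by about -0.1 kcal/mol in the last step, apart from the standard state.

Go back to the drawings once more. Both make a new carbon-carbon bond, and both pass through a ring of four reacting atoms. They part at the other new bond: nitrogen to hydrogen in the first reaction, oxygen to carbon in the second reaction. The first reaction ends with a new amidine group on an alkene and the second reaction with a new ring; nitrogen is the heteroatom of the one, oxygen of the other. Read across the two drawings and you find that in the first reaction a hydrogen is among the atoms whose bonds form or break, in the second reaction none is; both start from two molecules and end as one; the two are paired because their electronic barriers lie within 5.0 kcal/mol, their heavy atoms within three, they share no molecule and are not of one class. The first reaction's barrier is the higher in both: by 4.1 kcal/mol in electronic energy and by 1.8 kcal/mol in free energy (low modes after Grimme, 1 M), a gap narrower by 2.3 kcal/mol. Zero-point energy gives -1.5, the step to enthalpy -0.1, the step to free energy -0.8 and the last step +0.1 kcal/mol to the first reaction's barrier less the second's; a plus raises the first reaction's barrier against the second's. The largest of the four parts is that of zero-point energy; in 57 of every 100 pairs of this kind (a hydrogen at the changing bonds in one reaction alone; both from two molecules to one) chosen as this one is, computed alike, in which one step leads at all, the same step leads. Zero-point energy shifts the first reaction's barrier by -0.6 and the second reaction's by +0.9 kcal/mol; the lower of the two steps is the first reaction's. The bond C6-H6 sits on the inner carbon of the terminal alkene, next to the methylene that carries the cyclopropene ring. Before anything changes the first reaction has ten bonds to hydrogen as drawn, the second ten. Above 2,500 cm-1 the first reaction has ten modes in the two separate molecules and nine at the saddle point, the second ten and ten; in both the first count equals the number of bonds to hydrogen atoms; the first reaction has one such mode fewer at its saddle point and one bond to hydrogen that breaks, C6-H6; the second reaction has none fewer and none that breaks. The first reaction's zero-point step has -4.7 from the modes above 2,500 cm-1 and +4.1 kcal/mol from all other modes together, the second's +0.2 and +0.7 kcal/mol: the part of the modes above 2,500 cm-1 is the lower in the first reaction. The zero-point step is the lower where a hydrogen is among the atoms whose bonds form or break, as in 67 of 100 pairs of this kind; here every pair of the kind is counted, whichever step leads, and only the two zero-point steps are compared. The modes above 2,500 cm-1 are the stretches of the bonds to hydrogen; in the first reaction the hydrogen whose bond breaks has no such stretch at the saddle point, and that stretch's zero-point energy comes off the barrier; all other modes together close again 3.4 kcal/mol of the gap of 4.9 kcal/mol that the modes above 2,500 cm-1 put between the two zero-point steps.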